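`C[c:9]1[n:3][n:7][n:8](-c2ccccc2C(F)(F)F)[n:1]1`

The bonds at stake are C9-N3, N8-N7, C9-N1 and N7-N3, in this reaction: `C[c:9]1[n:3][n:7][n:8](-c2ccccc2C(F)(F)F)[n:1]1>>C[C:9]#[N+:1][N-:8]c1ccccc1C(F)(F)F.[N:3]#[N:7]`.

As drawn, from left to right, this step is a loss of dinitrogen from a 2,5-disubstituted tetrazole to a nitrile imine.

The starting molecule holds a five-membered ring of one carbon and four nitrogens. C9 is the ring carbon; it carries a methyl group and is bonded to N3 and N1. N3 is bonded on to N7, N7 to N8, and N8 to N1, which closes the ring. N8 is the one ring nitrogen with a substituent: a phenyl ring, with a trifluoromethyl group on the ring carbon next to the point of attachment. N1, N3 and N7 carry nothing beyond their ring neighbours, and the reactant as drawn has no formal charges.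

Two ring bonds break in this step: C9-N3 and N8-N7. These are the two bonds that tie N3 and N7 to the rest of the ring, so that pair comes away as one unit, dinitrogen, with N7-N3 drawn as a triple bond. No new connection between atoms appears: each pair of atoms bonded in the products is already bonded in the ring. The organic product is an open chain, and what is new in it is the C9-N1 triple bond, with a formal positive charge on N1 and a formal negative charge on N8. C9 keeps its methyl group and N8 keeps its substituted phenyl ring.

Both barriers count from the minimum at the reactant end of the path, at B3LYP-D3(BJ)/def2-SVP, with geometries and harmonic frequencies of that level, as an ideal gas at 298.15 K and 1 atm; in this class one molecule passes through the saddle point.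

From electronic to Gibbs free energy a barrier adds three changes: zero-point energy, thermal enthalpy, and entropy times minus the temperature.

In electronic energy 35.0 kcal/mol, in free energy 30.7 kcal/mol: this reaction's correction comes to -4.3 kcal/mol.

One molecule keeps its translation and nearly all its rotation: the entropy term alone comes to -1.4 kcal/mol.

56 reactions counted for the class: a median correction of -4.3 kcal/mol, four in five between -4.9 kcal/mol and -3.9 kcal/mol; here it lies inside that range.

Among these reactions a correction of -4.3 kcal/mol brought the electronic barrier to the one in free energy, within a margin of 0.6 kcal/mol, in at least four cases in five.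

Here: 35.0 kcal/mol less 4.3 kcal/mol leaves 30.7 kcal/mol, against 30.7 kcal/mol computed: 0.0 kcal/mol apart, inside the margin.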